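Trust the drawing and nothing else yet: `CN(C)[c:9]1nc[cH:5][n:6][n:1]1.c1coc(C[C:7]#[CH:8])n1>>CN(C)[c:9]1nc[cH:5][c:7](Cc2ncco2)[cH:8]1.[N:6]#[N:1]`. In the six-membered ring of `CN(C)[c:9]1nc[cH:5][n:6][n:1]1`, which holds three nitrogen atoms, C9 carries the dimethylamino group and has N1 as a ring neighbour. C5 carries a hydrogen and has N6 as a ring neighbour, and N1 and N6 are bonded to each other. In `[CH:8]#[C:7]Cc1ncco1`, C7 carries the methylene group that links the triple bond to the five-membered ring, and C8 carries a hydrogen. Read across the arrow, two bonds form and two break: C9-C8 forms, C5-C7 forms, C9-N1 breaks and N6-C5 breaks. N1 and N6 leave, still bonded to each other, as `N#N`. The new ring of `CN(C)[c:9]1[cH:8][c:7](Cc2ncco2)[cH:5]cn1` holds one nitrogen atom, with the dimethylamino group still on C9 and the methylene group still on C7.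

As drawn, from left to right, this step is a Diels-Alder reaction of a triazine or pyridazine with an alkyne in which dinitrogen leaves in the same kinetic step. From the saddle point the path followed at this level leads down to the aromatic ring and dinitrogen and passes the bicyclic adduct's geometry without stopping at a minimum.

For all that comes next, read every energy as electronic energy at B3LYP-D3(BJ)/def2-SVP in the gas phase unless the sentence names something else, and every barrier as measured from the complex of the two partners. Throughout, bond orders are Wiberg bond orders in the IAO basis.

Where on the way does the transition state lie? The transition state is reached at 14% of the stretch of the path in which the bonds change. How far apart do C9 and C8 stand at that place, and C5 and C7? At 14% of the stretch of the path in which the bonds change the electronic energy at B3LYP-D3(BJ)/def2-SVP in the gas phase is 29.9 kcal/mol above the complex of the two partners, with C9-C8 at 2.22 Å (bond order 0.31), C5-C7 at 2.02 Å (0.43), C9-N1 at 1.40 Å (1.14), N6-C5 at 1.39 Å (1.20). How high is the barrier, and what does a second method make of it? The climb comes out as a 29.9 kcal/mol barrier in electronic energy above the complex of the two partners at B3LYP-D3(BJ)/def2-SVP in the gas phase. Beside it stands a 30.9 kcal/mol barrier in electronic energy above the complex of the two partners at ωB97M-V/def2-TZVP//B3LYP-D3(BJ)/def2-SVP in the gas phase. Does the average over the four bonds call this transition state early or late? At the transition state the four forming and breaking bonds stand, on average, at 21% of their change in bond order; under 40% counts as early and over 60% as late, so it is early; the per cent of the stretch measures something else, the place on the way.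

Which goes first, C9-C8 or C9-N1? Along the path C9-C8 changes before C9-N1. At what places on the stretch do these two stand half changed? C9-C8 is half changed at 27% of the stretch of the path in which the bonds change, and C9-N1 is half changed at 75% of that stretch. And N6-C5 against C5-C7? Along the path N6-C5 lags behind C5-C7. What of the two bonds that break, N6-C5 and C9-N1? Along the path N6-C5 and C9-N1 change together. The path runs in two stages through a single transition state, with no minimum between them.

How much is left of C9-N1 and N6-C5 further on? At 99% of the stretch of the path in which the bonds change the electronic energy at B3LYP-D3(BJ)/def2-SVP in the gas phase is 43.8 kcal/mol below the complex of the two partners, with C9-C8 at 1.43 Å (bond order 1.26), C5-C7 at 1.41 Å (1.31), C9-N1 at 2.23 Å (0.11), N6-C5 at 2.24 Å (0.12). At 99% of that stretch the path is not yet at its end: the energy there lies 46.7 kcal/mol above the minimum at the product end of the path. The calculation gives a reaction energy in electronic energy between the minima at the two ends of the path at B3LYP-D3(BJ)/def2-SVP in the gas phase that comes to -90.5 kcal/mol.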